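Begin with the drawing: `Cl[C:2]1=[CH:1]C[CH:5]=[CH:4]1.c1coc([CH:8]=[O:7])n1>>Cl[C:2]1=[CH:4][C@@H:5]2C[C@H:1]1[C@H:8](c1ncco1)[O:7]2`. The ring `Cl[C:2]1=[CH:1]C[CH:5]=[CH:4]1` carries a chloro group on C2, and the aldehyde `[O:7]=[CH:8]c1ncco1` brings C8 and O7 to it. Two bonds form, C1-C8 and C5-O7. C2 takes part in neither of them. It is bonded directly to C1, and the group therefore sits next to a reacting atom, on no atom that receives a new bond. As drawn, C1-C2 drops to a single bond, C4-C5 drops to a single bond, C8-O7 drops to a single bond and C2-C4 rises to a double bond. The second member, `C[C:2]1=[CH:1]C[CH:5]=[CH:4]1`, has a methyl group on C2 in place of the chloro group, and nothing else differs.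

What should one change on C2 do? The forecaster reasoned that the aldehyde would be the electron-poor partner, and that a richer diene would therefore meet it with a lower barrier. It reasoned that a methyl group would donate into the ring and lift its filled orbital. The forecaster judged that a chloro group would pull density out of the ring on balance. It expected the methyl member to have the lower barrier and put a figure on the gap.

The setting, unless another is named: electronic energy, ωB97M-V/def2-TZVP//B3LYP-D3(BJ)/def2-SVP, the gas phase, with a barrier measured from the separated molecules. How do the two barriers stand? The blind forecast that the methyl member would have the lower barrier holds: the barrier in electronic energy above the separated molecules at ωB97M-V/def2-TZVP//B3LYP-D3(BJ)/def2-SVP in the gas phase for the methyl member, 14.2 kcal/mol, is lower than that for the chloro member, 15.7 kcal/mol. The blind forecast of 1.5 kcal/mol for the gap by which the methyl member would lie below the other, both barriers taken in electronic energy above the separated molecules at ωB97M-V/def2-TZVP//B3LYP-D3(BJ)/def2-SVP in the gas phase, came out exactly right, which counts as a hit. Across the pair, the barrier in electronic energy above the separated molecules at ωB97M-V/def2-TZVP//B3LYP-D3(BJ)/def2-SVP in the gas phase of the chloro member lies 1.5 kcal/mol above that of the methyl member.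

A sceptic now wants to see the transition states themselves. Both are endo, and in each the reacting atoms form a ring of six atoms. The bond to ask about now is C1-C8, on the atom next to the varied group; then comes C5-O7, at the other end of the diene. The charges on the four atoms that receive new bonds belong to the same question. Bond orders are Wiberg bond orders in the IAO basis and charges are IAO charges, at B3LYP-D3(BJ)/def2-SVP. For these two saddle points, the two members are about the same in the C1-C8 distance, the C5-O7 distance, the charge on C1, the charge on C5, the charge on C8 and the charge on O7, all at the transition state. And how far along the path does each one stand? The transition state is central in both members.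

Where does the step end? The reaction energy in electronic energy between the separate, relaxed molecules of the two sides at ωB97M-V/def2-TZVP//B3LYP-D3(BJ)/def2-SVP in the gas phase for the methyl member, -14.6 kcal/mol, is lower than that for the chloro member, -13.5 kcal/mol.

One check remains: how far does the gap hang on the level of theory? The barrier in electronic energy above the separated molecules at B3LYP-D3(BJ)/def2-SVP in the gas phase for the methyl member, 12.0 kcal/mol, and that for the chloro member, 12.7 kcal/mol, are about the same.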